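Start with what the forecaster could see, and what it could not. It had the structures, the bonds that change, the level, the medium and the question, and it had no number from the calculation. You can put yourself in the same seat, because the step as drawn is all you need: `[BH3-:3][NH3+:4].CC(C)(C)C[CH:8]=[O:1]>>[BH2:3][NH2:4].CC(C)(C)C[CH2:8][OH:1]`. As drawn, from left to right, this step is a transfer of two hydrogens from an amine borane to a carbonyl group. Partner A is `[BH3-:3][NH3+:4]`, which bears B3, H3, N4 and H4, and partner B is `CC(C)(C)C[CH:8]=[O:1]`, which bears O1 and C8.

What can you read off the drawing? H3 leaves B3 for C8, and H4 leaves N4 for O1. So B3-H3 and H4-N4 break, H3-C8 and H4-O1 form, and C8-O1 drops to a single bond.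

Now follow the forecaster's line of thought. The forecaster reasoned that an aldehyde should take up hydride readily, so the electronic part of the barrier should be moderate. The forecaster argued that a tight cyclic arrangement of two molecules would cost considerable entropy, which would add to a free-energy barrier counted from the separated molecules. The forecaster concluded that these two parts would fix its figure for the barrier.

What about the geometry? The forecaster reasoned that the hydride should move first because the boron-hydrogen bond was weak and the carbon strongly electrophilic. It reasoned that the proton should lag, since O1 would become basic enough to pull H4 only as C8 pyramidalized. H4-N4 should therefore be only modestly stretched at the transition state, while H4-O1 should still be long. The forecaster concluded that a partly complete hydride transfer with a lagging proton would give a central transition state.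

Now open the calculation. How high is the climb? Barriers are counted from the separated molecules; unless something else is named they are given in free energy (harmonic, 1 atm), in the gas phase, at ωB97M-V/def2-TZVP//B3LYP-D3(BJ)/def2-SVP. For this step the calculation gives a 15.6 kcal/mol barrier in free energy (harmonic, 1 atm) above the separated molecules at ωB97M-V/def2-TZVP//B3LYP-D3(BJ)/def2-SVP in the gas phase. The blind forecast of 29.0 kcal/mol for the barrier in free energy (harmonic, 1 atm) above the separated molecules at ωB97M-V/def2-TZVP//B3LYP-D3(BJ)/def2-SVP in the gas phase came out 13.4 kcal/mol too high. And where does the step end up? The two sides stand apart by a reaction energy in free energy (harmonic, 1 atm) between the separate, relaxed molecules of the two sides at ωB97M-V/def2-TZVP//B3LYP-D3(BJ)/def2-SVP in the gas phase that comes to -20.2 kcal/mol.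

What does it cost to bring each partner into shape for the saddle point? The electronic distortion energy of partner A at B3LYP-D3(BJ)/def2-SVP in the gas phase, 20.4 kcal/mol, is larger than that of partner B, 12.6 kcal/mol. Set beside those two costs stands an electronic interaction energy of -34.8 kcal/mol between the two distorted partners at the transition state at B3LYP-D3(BJ)/def2-SVP in the gas phase. And which pair of frontier orbitals lies closer? The gap from the HOMO of partner A to the LUMO of partner B at B3LYP-D3(BJ)/def2-SVP, 6.5 eV, is smaller than the gap from the HOMO of partner B to the LUMO of partner A at B3LYP-D3(BJ)/def2-SVP, 7.0 eV.

Let us go to the atoms, and begin on nitrogen. The path opens with H4-N4 measuring 1.04 Å at the reactant end of the path, and the optimised saddle point has H4-N4 measuring 1.16 Å at the transition state. The forecast of 1.12 Å for H4-N4 came out 0.04 Å too short, which counts as a hit. Cross over to oxygen and read the path from its other end: it finishes with H4-O1 measuring 0.97 Å at the product end of the path, and the saddle point has H4-O1 measuring 1.34 Å at the transition state. The forecast of 1.50 Å for H4-O1 came out 0.16 Å too long. Now take the other hydrogen, H3. On boron you start from B3-H3 measuring 1.23 Å at the reactant end of the path and reach B3-H3 measuring 1.36 Å at the transition state. On carbon you meet H3-C8 measuring 1.41 Å, and the path closes with H3-C8 measuring 1.11 Å at the product end of the path.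

Next, where does the charge go, and how far have the bonds come? By bond order is meant the Wiberg bond order in the IAO basis, by charge the IAO charge, at B3LYP-D3(BJ)/def2-SVP. Partner A has given up 0.24 e of charge at the transition state, and partner B has taken up 0.24 e of charge at the transition state. Atom by atom, you can trace B3 from B3 with a charge of -0.35 e at the reactant end of the path to B3 with a charge of -0.18 e at the transition state. Over on the other partner, you can trace O1 from O1 with a charge of -0.39 e at the reactant end of the path to O1 with a charge of -0.54 e at the transition state. The saddle point also carries C8-O1 with a bond order of 1.37 and B3-N4 with a bond order of 0.92.

Then the progress of the four bonds that form or break. B3-H3 has made 45% of its change in bond order, and H3-C8 has made 43% of its change in bond order. H4-N4 has made 30% of its change in bond order, and H4-O1 has made 30% of its change in bond order. On average the four forming and breaking bonds stand at 37% of their change in bond order, and the calculation reports a synchronicity of 0.87 at the transition state. The path has a single stage. The blind forecast that the transition state would be central does not hold: the transition state is early.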